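The question is what barrier the step `O[c:1]1[nH][cH:4][cH:5][cH:2]1>>O[C@@:1]12N[C@@H:4]1[CH:5]=[CH:2]2` has in two calculations on one set of geometries, and what allowance its class gives for a next step. What changes in this step is this: a carbon-carbon bond forms, an aromatic carbon-carbon bond becomes a double bond, two aromatic carbon-carbon bonds become single bonds and two aromatic carbon-nitrogen bonds become single bonds; the class of this step holds steps that start from one molecule, taken from two public data sets and computed anew, that share one pattern of such changes with it. For the class it counts which bonds change and which of them share an atom, nothing else in the molecule; no member has more than 9 non-hydrogen atoms. A hydroxyl group sits on C1 of the reactant, a pyrrole, whose five-membered ring holds four carbons and one nitrogen. The ring nitrogen bears a hydrogen and stands between C1 and C4. C1 carries no hydrogen, while C4, C5 and C2 carry one hydrogen each. C2 is the second ring neighbour of C1, C5 is the second ring neighbour of C4, and C2 and C5 are bonded to each other. C1 and C4 share the nitrogen as a neighbour and have no bond between them in the reactant. The new bond C1-C4 forms across the ring. C1-C2 drops to a single bond, C5-C4 drops to a single bond, and C2-C5 rises to a double bond. The product is a fused bicycle with C1-C4 as the shared edge: a three-membered ring of C1, C4 and the nitrogen, and a four-membered ring of C1, C2, C5 and C4. C1 now bears the hydroxyl group, the nitrogen, C2 and C4; C4 bears a hydrogen, the nitrogen, C5 and C1, and both are drawn as stereocentres. Gas phase, electronic energies, barriers from the minimum at the reactant end of the path; the geometries come from B3LYP-D3(BJ)/def2-SVP. This step's barrier reads 99.9 kcal/mol at B3LYP-D3(BJ)/def2-SVP and 96.6 kcal/mol at ωB97M-V/def2-TZVP, a move by -3.3 kcal/mol. Eight of ten of the 60 steps of its class computed alike show a move between -3.5 kcal/mol and -1.8 kcal/mol, with a median of -2.7 kcal/mol: this step lies inside that span. An estimate for a next step of the class computed alike: its barrier at B3LYP-D3(BJ)/def2-SVP and the class's median on top, 0.9 kcal/mol either way, for the barrier at ωB97M-V/def2-TZVP; eight of ten or more of the counted steps bear that out. This step's own barriers, 99.9 kcal/mol at B3LYP-D3(BJ)/def2-SVP and 96.6 kcal/mol at ωB97M-V/def2-TZVP, differ by 3.3 kcal/mol; adding the median gives 97.2 kcal/mol and leaves 0.6 kcal/mol: within the allowance. This step is one of the 60 steps counted.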